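Which groups sit on the reacting atoms of `N[O:1][C:4](=O)[NH:9][CH:8]=O>>O=[C:4]=[NH:9].N[O:1][CH:8]=O`? In the reactant `N[O:1][C:4](=O)[NH:9][CH:8]=O`, O1 carries an amino group and is bonded to C4, a carbonyl carbon. N9 bears one hydrogen and stands between C4 and C8. C8 is a formyl carbon, with a doubly bonded oxygen and one hydrogen of its own.

The class of this step gathers steps that start from one molecule, drawn from two public data sets and recomputed at one level, in each of which, as here, a carbon-oxygen bond forms, a carbon-nitrogen bond breaks, a carbon-oxygen bond breaks and a carbon-nitrogen single bond becomes a double bond. The class takes in which changing bonds share an atom and leaves out all else in a structure; in size the members go up to 10 non-hydrogen atoms.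

Where do the reacting atoms stand in the molecule? They run as an open chain, O1, C4, N9, C8, with O1 and C8 at its two ends.

Which bonds change between them? C8-O1 forms, and it joins the two ends of that chain. C4-O1 breaks and N9-C8 breaks in the same step, while N9-C4 rises to a double bond. The two broken bonds divide the chain into two pieces, C4 with N9 and O1 with C8, so one molecule becomes two.

What shape do these atoms take at the saddle point? There, O1, C4, N9 and C8 form a ring of four atoms.

What is new in the products? In `[NH:9]=[C:4]=O`, C4 now bears two double bonds, one to N9 and one to its oxygen. In `N[O:1][CH:8]=O`, the formyl carbon C8 bears O1 where N9 stood.

The two barriers are taken from the minimum at the reactant end of the path; one level serves throughout, B3LYP-D3(BJ)/def2-SVP, for geometries and harmonic frequencies too; free energies are for an ideal gas at 1 atm, 298.15 K; in this class one molecule passes through the saddle point. To the electronic barrier are added the changes in zero-point energy and thermal enthalpy and the entropy term, which is minus the temperature times the change in entropy. The electronic barrier of this step, 56.0 kcal/mol, becomes 54.3 kcal/mol in free energy: the correction amounts to -1.7 kcal/mol. In the 134 steps counted for this class the median correction is -2.9 kcal/mol, four in five from -4.4 kcal/mol to -1.5 kcal/mol; this step's correction lies inside that range. For a further step of the class: its electronic barrier less 2.9 kcal/mol, margin 1.5 kcal/mol: enough in at least four of five counted steps. Checked on this step itself: 53.1 kcal/mol from the rule, 54.3 kcal/mol from the calculation, a distance of 1.2 kcal/mol, inside the margin.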